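`Br[B:9](Br)[C@H:5]1[CH:3]=[CH:4][CH:8]=[CH:1]1`

On the left, a boron carrying two bromines sits on C5, the one saturated carbon of a five-membered ring. C5 also keeps one hydrogen, and its ring neighbours are C3 and C1, each the end of a ring double bond. On the right, the boron and a hydrogen sit on C3, and C5 has become part of a ring double bond. The step as drawn is `Br[B:9](Br)[C@H:5]1[CH:3]=[CH:4][CH:8]=[CH:1]1>>Br[B:9](Br)[C@@H:3]1[CH:5]=[CH:1][CH:8]=[CH:4]1`. As drawn, from left to right, this step is a [1,5]-sigmatropic shift of a boryl group around a cyclopentadiene ring. The molecules on the two sides of this step are the same, though atoms have changed places: the step is degenerate.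

Reading the drawing, B9-C5 breaks and B9-C3 forms. C5-C1 rises to a double bond, and C4-C8 rises to a double bond. C3-C4 drops to a single bond, and C8-C1 drops to a single bond. The ring keeps all five of its carbons. Two questions remain: how high is the climb, and where does the step end?

The forecaster reasoned that a three-coordinate boron with an empty p orbital could bridge the two ring carbons in the transition state. It reasoned that the ring would feed electron density into that orbital on the way across. The forecaster argued that the two bromines would make the boron still more electrophilic. The forecaster pictured the ring in the transition state as a delocalized pi system. It judged that the geometry change would be small. The forecaster concluded that the barrier should be low. The forecaster also reasoned that product and reactant were one molecule with permuted labels, so that their energies should be identical.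

Now for the energy of the climb. The level is ωB97M-V/def2-TZVP//B3LYP-D3(BJ)/def2-SVP in the gas phase and the energies are given in electronic energy, unless something else is named; a barrier is counted from the reactant at its lowest located minimum. For this saddle point the calculation gives a 5.8 kcal/mol barrier in electronic energy above the reactant at its lowest located minimum at ωB97M-V/def2-TZVP//B3LYP-D3(BJ)/def2-SVP in the gas phase. The blind forecast of 12.0 kcal/mol for the barrier in electronic energy above the reactant at its lowest located minimum at ωB97M-V/def2-TZVP//B3LYP-D3(BJ)/def2-SVP in the gas phase came out 6.2 kcal/mol too high.

Other functionals can be tried on the same structures. With the saddle point and the minima on both sides kept as optimised at B3LYP-D3(BJ)/def2-SVP, the barrier in electronic energy above the reactant at its lowest located minimum in the gas phase comes to 5.8 kcal/mol at B3LYP-D3(BJ)/def2-SVP, 5.7 kcal/mol at B3LYP/6-31G(d), 4.3 kcal/mol at M06-2X/def2-TZVP and 5.8 kcal/mol at ωB97M-V/def2-TZVP. Each of these can then be read against the level that made the geometries. In electronic energy in the gas phase, the change from B3LYP-D3(BJ)/def2-SVP to B3LYP/6-31G(d)//B3LYP-D3(BJ)/def2-SVP moves the barrier, counted from the reactant at its lowest located minimum, by 0.1 kcal/mol, which counts as about the same. In electronic energy in the gas phase, the change from B3LYP-D3(BJ)/def2-SVP to M06-2X/def2-TZVP//B3LYP-D3(BJ)/def2-SVP lowers the barrier, counted from the reactant at its lowest located minimum, by 1.5 kcal/mol.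

That leaves the end of the path. The step ends at a 0.0 kcal/mol reaction energy in electronic energy between the minima at the two ends of the path at ωB97M-V/def2-TZVP//B3LYP-D3(BJ)/def2-SVP in the gas phase. The path also carries a 0.0 kcal/mol reaction energy in electronic energy between the minima at the two ends of the path at B3LYP-D3(BJ)/def2-SVP in the gas phase. The two sides come to a 0.0 kcal/mol reaction energy in electronic energy between the separate, relaxed molecules of the two sides at ωB97M-V/def2-TZVP//B3LYP-D3(BJ)/def2-SVP in the gas phase. The blind forecast of 0.0 kcal/mol for the reaction energy in electronic energy between the separate, relaxed molecules of the two sides at ωB97M-V/def2-TZVP//B3LYP-D3(BJ)/def2-SVP in the gas phase came out exactly right, which counts as a hit.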